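How high is the barrier for the saturated ring in this molecule? Start with the drawing.

`Nc1ncnc2c1C(=O)N(c1cc[c:8]([C@H:3]3[CH2:1][CH2:2][C@H:6]([CH2:4]N)[CH2:5][CH2:7]3)cc1)CCO2`

Follow the moving ring with your finger: C6-C2-C1-C3-C7-C5. C3 is bonded to C1 and C7, C6 is bonded to C2 and C5, and C1-C2 and C5-C7 are the methylene links between them. C3 and C6 face each other across the ring. C6 carries C4, the carbon of an aminomethyl arm, and C3 carries C8, a carbon of a benzene ring. At its far end, that benzene ring is bonded to a lactam nitrogen, and the lactam ring, which also holds an ether oxygen, is fused to a pyrimidine bearing an amino group. None of those outer rings belongs to the moving set. The motion is a cyclohexane ring passing out of its chair. In the chair, C4 on C6 is equatorial and C8 on C3 is equatorial. What does the ring become? A chair stands at the start and a boat-like form at the end. Where do the numbers come from? OrbMol v2 (a neural network potential) produced both energies and geometries.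

The forecaster, given only the drawing and the motion, saw the ring in its best arrangement, with the trans pair pointing outward and no axial crowding. Any departure from this chair had to cost energy, the forecaster reasoned, and the parent cyclohexane set the baseline, with eclipsing and angle strain at a half-chair-like transition state as the price. In a twist-boat, the forecaster judged, a trans pair could sit in roughly pseudo-equatorial sites (a mistake, since a trans pair on facing carbons has either one group pseudo-axial or both isoclinal), which on that view kept the end state only a touch above the parent value, with some added gauche contacts from the branching at C3 and C6. The aryl group on C3 could rotate to ease contacts with the hydrogens on C1 and C7, and it seemed to add little at the barrier unless the ring distorted near C3. The fused rings looked too remote to take part, and the primary amine on C4 seemed unable to reach any partner for a hydrogen bond. The forecaster concluded that the gas-phase surface would look very much like that of plain cyclohexane.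

Now turn to the calculation. Numbers mean gas-phase electronic energy, counted from the starting minimum. The chair has to cross a barrier of 11.7 kcal/mol. The barrier belongs to a single starting conformer. The guess of 10.8 kcal/mol for the barrier was 0.9 kcal/mol too low. What about the end of the step? The step ends 7.0 kcal/mol above its start, and from there the ring faces a barrier of 4.7 kcal/mol for the way back. On the end minus the start the forecaster offered 6.0 kcal/mol, which is 1.0 kcal/mol too low. The potential stands in for ωB97M-V/def2-TZVPD. How does the ring's pucker evolve along the path? The ring's puckering amplitude goes from 0.57 Å in the chair to 0.60 Å at the saddle and to 0.76 Å in the boat-like form. Other ways out of this chair, and the other chair, were not computed.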